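Bonds to make and break in `[CH2:4]=[N+:3]=[N-:5].C[Si](C)(C)C[C:7]#[CH:6]>>C[Si](C)(C)C[C:7]1=[CH:6][CH2:4][N:3]=[N:5]1`: C4-C6 forms, joining the methylene end of the diazo molecule to the hydrogen-bearing alkyne carbon, and N5-C7 forms, joining the terminal nitrogen to the substituted alkyne carbon; nothing is drawn as breaking outright, while C4-N3 drops to a single bond and C6-C7 drops from a triple to a double bond. The diazo molecule is plain diazomethane, a chain of three atoms: C4 with two hydrogens, N3 in the centre with the formal plus charge, N5 at the end with the formal minus charge. The other molecule is a terminal alkyne. C6 bears one hydrogen; C7 bears a methylene group, and that methylene carries a silicon atom with three methyl groups. Out comes a new ring of five atoms, with one carbon-carbon and one nitrogen-nitrogen double bond in it: C4 is now a ring methylene, C6 keeps its one hydrogen, and N3 and N5 carry no formal charge.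

Of this reaction's class 48 reactions are computed by us and summarised on a card (the numbers of one class's reactions, counted together); each is, as drawn, a 1,3-dipolar cycloaddition of a diazo compound to an alkyne; they all pair a diazo compound with a terminal alkyne; where a reaction has more than one path, the card counts the one that bonds the substituted carbon of the alkyne to the nitrogen end of the dipole. From one of the card's reactions to the next the group on the diazo carbon and the group on the triple bond change; nothing else that is drawn differs among them. Measured from the separated molecules, every barrier here is an electronic energy at ωB97M-V/def2-TZVP//B3LYP-D3(BJ)/def2-SVP in the gas phase. 15.1 kcal/mol is the card's median barrier, and 11.1 kcal/mol to 18.4 kcal/mol holds eight of ten of its barriers. The card checks itself: one member is left out and estimated by the median of the rest, and so each in turn; the mean miss is 2.2 kcal/mol, and for 44% of the members the estimate comes within two kcal/mol. Without this reaction in the count the card's median, its estimate, is 15.1 kcal/mol. 17.1 kcal/mol is the barrier from this reaction's own calculation. This barrier lies inside the span in which eight of ten of the card's barriers lie. At 2.0 kcal/mol too low, the estimate's miss is about as large as the card's mean error of 2.2 kcal/mol. At the saddle point, for C4-C6 the card's middle eight tenths run from 2.15 Å to 2.25 Å, the card's estimate is 2.21 Å, the calculated length 2.23 Å; for N5-C7 the card's middle eight tenths run from 2.30 Å to 2.54 Å, the card's estimate is 2.38 Å, the calculated length 2.39 Å.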